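`[F:6][C:2][F:9].Fc1cccc([C:1]#[C:7]C(F)(F)F)c1`

Notes to self on this step. C2 is the carbene carbon and bears F6 and F9. C1 carries a phenyl ring with a fluorine in the meta position, and C7 carries the trifluoromethyl group. The reaction as drawn: `[F:6][C:2][F:9].Fc1cccc([C:1]#[C:7]C(F)(F)F)c1>>Fc1cccc([C:1]2=[C:7](C(F)(F)F)[C@@:2]2([F:6])[F:9])c1`. Two new bonds form, C2-C1 and C2-C7, and C1-C7 drops to a double bond. The product holds a three-membered ring. As drawn, from left to right, this step is an addition of a singlet carbene to an alkyne (a cyclopropene forms).

From the structures one would expect the lone pairs of the two fluorines to feed the empty p orbital of C2 and tame the carbene. The forecaster reasoned that this donation would have to be partly given up as the bonds form, so the addition should carry a barrier. The forecaster thought the trifluoromethyl group and the fluorinated ring would make the alkyne electron-poor. It reasoned that an electrophilic carbene should then find a barrier above that of a plain alkyne. For the energy of the whole step, the forecaster reasoned that a triple bond and a stabilized carbene would be traded for two new sigma bonds and a small ring. The ring was expected to give back part of the gain, but the step should still run clearly downhill.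

Now, how high is the barrier? Energies are given in electronic energy at ωB97M-V/def2-TZVP//B3LYP-D3(BJ)/def2-SVP in the gas phase, unless something else is named, and a barrier is counted from the separated molecules. The bare electronic figure is a 13.0 kcal/mol barrier in electronic energy above the separated molecules at ωB97M-V/def2-TZVP//B3LYP-D3(BJ)/def2-SVP in the gas phase. The blind forecast of 14.0 kcal/mol for the barrier in electronic energy above the separated molecules at ωB97M-V/def2-TZVP//B3LYP-D3(BJ)/def2-SVP in the gas phase came out 1.0 kcal/mol too high, which counts as a hit.

Next in line is a 13.8 kcal/mol barrier in electronic energy with zero-point energy above the separated molecules at ωB97M-V/def2-TZVP//B3LYP-D3(BJ)/def2-SVP in the gas phase. Going from electronic energy to electronic energy with zero-point energy at B3LYP-D3(BJ)/def2-SVP in the gas phase moves the barrier, counted from the separated molecules, by 0.8 kcal/mol, which counts as about the same. Enthalpy brings a 13.4 kcal/mol barrier in enthalpy above the separated molecules at ωB97M-V/def2-TZVP//B3LYP-D3(BJ)/def2-SVP in the gas phase. Going from electronic energy to enthalpy at B3LYP-D3(BJ)/def2-SVP in the gas phase moves the barrier, counted from the separated molecules, by 0.4 kcal/mol, which counts as about the same. The free-energy count opens with a 25.5 kcal/mol barrier in free energy (harmonic, 1 atm) above the separated molecules at ωB97M-V/def2-TZVP//B3LYP-D3(BJ)/def2-SVP in the gas phase. Going from electronic energy to free energy (harmonic, 1 atm) at B3LYP-D3(BJ)/def2-SVP in the gas phase raises the barrier, counted from the separated molecules, by 12.5 kcal/mol.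

Grimme's treatment of low modes gives each vibration an entropy between that of a harmonic oscillator and that of a free rotor, closer to the rotor the softer the vibration, while zero-point energy and enthalpy stay harmonic. That treatment yields a 26.1 kcal/mol barrier in free energy (low modes after Grimme, 1 atm) above the separated molecules at ωB97M-V/def2-TZVP//B3LYP-D3(BJ)/def2-SVP in the gas phase. The molar standard state brings a 23.6 kcal/mol barrier in free energy (harmonic, 1 M) above the separated molecules at ωB97M-V/def2-TZVP//B3LYP-D3(BJ)/def2-SVP in the gas phase. With the low modes treated as above, the same standard state brings a 24.2 kcal/mol barrier in free energy (low modes after Grimme, 1 M) above the separated molecules at ωB97M-V/def2-TZVP//B3LYP-D3(BJ)/def2-SVP in the gas phase.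

So far the count has started from the separated molecules. The other zero is the complex that the two partners form. From that complex the calculation has a 15.8 kcal/mol barrier in electronic energy above the complex of the two partners at ωB97M-V/def2-TZVP//B3LYP-D3(BJ)/def2-SVP in the gas phase. The free-energy counterpart is a 17.8 kcal/mol barrier in free energy (low modes after Grimme, 1 M) above the complex of the two partners at ωB97M-V/def2-TZVP//B3LYP-D3(BJ)/def2-SVP in the gas phase. The distance between the two zeros comes next. Counted from the complex of the two partners the barrier in electronic energy at B3LYP-D3(BJ)/def2-SVP in the gas phase is 4.6 kcal/mol higher than counted from the separated molecules. The depth of the complex is no sharp number here: in a double-zeta basis close partners borrow each other's basis functions, and that lowers both the complex and the transition state by a few kcal/mol against the separated molecules.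

On to where the step leads. The step ends with a reaction energy of -51.9 kcal/mol in electronic energy between the separate, relaxed molecules of the two sides at ωB97M-V/def2-TZVP//B3LYP-D3(BJ)/def2-SVP in the gas phase. The blind forecast of -40.0 kcal/mol for the reaction energy in electronic energy between the separate, relaxed molecules of the two sides at ωB97M-V/def2-TZVP//B3LYP-D3(BJ)/def2-SVP in the gas phase came out 11.9 kcal/mol too high. The path shows a reaction energy of -49.0 kcal/mol in electronic energy between the minima at the two ends of the path at ωB97M-V/def2-TZVP//B3LYP-D3(BJ)/def2-SVP in the gas phase. The geometry level gives a reaction energy of -53.9 kcal/mol in electronic energy between the minima at the two ends of the path at B3LYP-D3(BJ)/def2-SVP in the gas phase.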